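How high is the barrier here, and can you reach it by reading the drawing? Start with the molecule itself. `c1(OC)c(OC)c(OC)[cH:7][c:3](c1)[N:6]([C:1]([C:2]#C)=[O:4])[CH2:5]c1cc(O)c(OC)cc1` What happens here is a turn about the bond from carbon to nitrogen in an N-aryl amide. Put your finger on C1-N6, for that is the axis. At the carbon end you find O4, the carbonyl oxygen, and C2, the first carbon of a terminal alkyne. At the nitrogen end you find C3, a ring carbon of a benzene ring carrying methoxy groups, and C5, a methylene carbon leading to another benzene ring, which carries a methoxy group and a hydroxy group. C7 is a ring carbon bonded to C3, and it marks the ring's orientation. Structures and energies stem from the neural network potential OrbMol v2. Now list what the drawing leaves open. It gives you connections, and the two ends of this motion are drawn alike. Which group stands beside the oxygen at each end? How far does the turn go? What becomes of the axis, of the nitrogen and of the aryl ring along the way?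

Take the ends first. In the form it leaves C5 stands on the side of O4, and in the form it reaches C3 does. How do the torsions follow this exchange? The torsion O4-C1-N6-C5 reads 68° at the saddle point, against about -5° in the form it leaves and about 175° in the form it reaches. The torsion O4-C1-N6-C3 reads -67° in the transition state, against about -175° in the form it leaves and about 5° in the form it reaches. Where do the two groups stand at the top of the path? At the transition state C5 and C3 straddle the carbonyl plane and lean toward O4.

What happens to the axis? At the transition state C1-N6 comes to 1.43 Å; it is 1.36 Å in the form it leaves and 1.36 Å in the form it reaches. And its neighbours at C1? In the form it leaves C1-O4 is 1.22 Å, at the saddle point 1.20 Å, in the form it reaches 1.21 Å. C1-C2 runs from 1.47 Å through 1.46 Å in the transition state to 1.47 Å. Does the nitrogen stay flat? The total of the bond angles around N6 reads about 345° at the transition state, against 359° in the form it leaves and 360° in the form it reaches. Only one of the two ways over the top was computed. Now look at the ring on C3. The group joined through N6-C3 turns as well: the departure from flat about N6-C3 reads about 45° at the saddle point, against about 90° in the form it leaves and about 90° in the form it reaches.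

All that remains is the energy, and here is its origin. The potential approximates ωB97M-V with def2-TZVPD. Return now to the opening question. The scale is gas-phase electronic energy, from the first minimum. The climb over the saddle costs a barrier of 20.4 kcal/mol. The path began from one initial conformer. The same saddle gives 17.8 kcal/mol for the reverse step. Counted from the start, the final form is 2.6 kcal/mol higher.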